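Question: which molecules stand on the two sides of the step `[CH2:5]=[S+:2][O-:8].O=C(C(F)(F)F)[C:9]1=[CH:4]CCC1>>O=C(C(F)(F)F)[C@@:9]12CCC[C@@H:4]1[O:8][S:2][CH2:5]2`, and which bonds differ between them? In `[CH2:5]=[S+:2][O-:8]`, the methylene carbon C5 is double-bonded to the positively charged sulfur S2, and S2 carries the negatively charged oxygen O8. In `O=C([C:9]1=[CH:4]CCC1)C(F)(F)F`, a five-membered carbocycle holds the double bond C9-C4; C9 carries a ketone carbonyl group whose carbon bears a trifluoromethyl group, and C4 carries one hydrogen. As drawn, from left to right, this step is a 1,3-dipolar cycloaddition of a sulfine (a thiocarbonyl oxide) to an alkene. The ring that holds the reacting double bond sits under the dipole's middle atom, and the group on that ring's reacting carbon points away from that atom. The product `O=C(C(F)(F)F)[C@@:9]12CCC[C@@H:4]1[O:8][S:2][CH2:5]2` is a neutral bicycle with no formal charges. Two bonds form: the new bond C5-C9 joins the methylene carbon to the ring carbon that bears the ketone group, and the new bond O8-C4 joins the oxygen to the ring carbon that bears the hydrogen. C5-S2 drops to a single bond, and C9-C4 drops to a single bond. The new five-membered ring runs through C9, C4, O8, S2 and C5, and it shares C9-C4 with the carbocycle. On the product side, C9 has four carbon neighbours, and C4 is bonded to O8, C9, one ring methylene carbon and a hydrogen. The two levels differ in how the energy is computed, not in the structures: the geometries are those of B3LYP-D3(BJ)/def2-SVP; the energies are electronic, in the gas phase; each reaction energy is taken between the separate, relaxed molecules of the two sides. At B3LYP/def2-SVP this step's reaction energy is -33.3 kcal/mol; at B3LYP-D3(BJ)/def2-SVP it is -42.6 kcal/mol; the shift is -9.3 kcal/mol. In this class, with 512 steps counted, the median shift is -9.6 kcal/mol, with eight of ten between -11.6 kcal/mol and -7.4 kcal/mol; not among those counted, this step lies inside that span. For a further step of this class, its reaction energy at B3LYP/def2-SVP less 9.6 kcal/mol stands for the one at B3LYP-D3(BJ)/def2-SVP; 2.2 kcal/mol is the margin, that span's farthest reach from its median; the margin tells how well the one level can stand in for the other in this class, not how accurate either is. Applied to this step, the rule turns -33.3 kcal/mol into -42.9 kcal/mol (less 9.6 kcal/mol); at B3LYP-D3(BJ)/def2-SVP the calculation gives -42.6 kcal/mol, a gap of 0.3 kcal/mol, inside the margin. The def2-SVP basis is too small for the bonds of oxidised sulfur. This step's reaction energy is better taken from ωB97M-V/def2-TZVP, which on the same geometries gives -33.9 kcal/mol.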